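Bonds to make and change in `CC(=O)[N-:8][N+:2](C)=[CH2:1].CO[C:4]#[C:6]C>>CO[C:4]1=[C:6](C)[N:8](C(C)=O)[N:2](C)[CH2:1]1`: C1-C4 and N8-C6 are new, C1-N2 drops to a single bond, and the triple bond C4-C6 becomes a double bond. Nothing breaks outright.

Take the left partner. N8 carries the acetyl group and a formal negative charge. It is bonded to N2, which carries a methyl group and a formal positive charge and is double-bonded to the methylene carbon C1. So the reacting part is a chain of three atoms, C1, N2 and N8, with C1 and N8 as its two ends.

The right partner brings a carbon-carbon triple bond: C4 holds the methoxy group, C6 holds the methyl group. Each end of the chain has to find one carbon of that triple bond. The labels do the pairing: C1 bonds to C4, the carbon with the methoxy group, and N8 bonds to C6, the carbon with the methyl group.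

Now walk round the product: C1, C4, C6, N8, N2 and back to C1, a five-membered ring. The nitrogen-nitrogen bond stays in place. The one double bond left in the ring is C4-C6, with the methoxy group on C4 and the methyl group on C6. C1 is now a ring methylene between N2 and C4. Both nitrogens have three single bonds, and the plus and minus of the left partner are gone: the product is drawn neutral.

How high is the saddle point where C1-C4 and N8-C6 form?

No structure was relaxed in a solvent: each number there rests on single points at the gas-phase geometries and is set against the gas phase; energies are electronic, at B3LYP-D3(BJ)/def2-SVP, the barrier counted from the complex of the two partners; 0.5 kcal/mol or less counts as about the same. For this step the calculation gives a barrier of 12.2 kcal/mol in the gas phase. C1 keeps both of its hydrogens through this step. For acetonitrile, the conductor-like model raises the barrier by 1.0 kcal/mol; SMD raises it by 0.8 kcal/mol. For toluene, the conductor-like model raises the barrier by 0.6 kcal/mol; SMD raises it by 0.3 kcal/mol: the second counts as about the same as in the gas phase. Acetonitrile and toluene leave the barrier about where the other does, 0.4 kcal/mol apart, both in the conductor-like model. The acetyl group on N8 and the methyl group on N2 ride along through the step unchanged. The charges are IAO charges. The labelled atoms are the methylene carbon C1, the two nitrogens N2 and N8, and the two triple-bond carbons C4 and C6; C1-C4 and N8-C6 form at them, C1-N2 drops to a single bond, and C4-C6 becomes a double bond. Signs aside, the labelled atoms bear 0.22 e less charge at the transition state than at the reactant end of the path. Take 100 steps computed alike whose labelled atoms bear over 0.10 e less charge, signs aside, at the transition state: acetonitrile in the conductor-like model lowers the barrier in 31 of them, leaves it about the same in 37 and raises it in 32; this step is among the 32 with the higher barrier; in SMD acetonitrile raises this step's barrier.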